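As a synthetic chemist I look at the groups on the reacting atoms before anything else, and the drawing gives them plainly: `C=C/[CH:6]=[N+:5](/C)[O-:7].C[C:3]([N+](=O)[O-])=[CH2:4]>>C=C[C@@H:6]1[N:5](C)[O:7][CH2:4][C@@:3]1(C)[N+](=O)[O-]`. In one partner, `C=C/[CH:6]=[N+:5](/C)[O-:7]`, C6 is a carbon with one hydrogen, double-bonded to N5 and carrying a vinyl group. N5 carries a methyl group and a formal plus charge, and O7, bonded to N5, carries a formal minus charge. The three reacting atoms of this molecule run in a chain, C6, N5, O7, with the vinyl group at the carbon end and the methyl group on the middle atom. The other partner, `C[C:3]([N+](=O)[O-])=[CH2:4]`, has a carbon-carbon double bond between C3 and C4. C4 is a bare methylene end with two hydrogens. C3 has no hydrogen: it carries a methyl group and a nitro group, both attached directly. The nitrogen of the nitro group is a different atom from N5 and plays no part in the bond changes.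

The step drawn here, read from left to right, is a 1,3-dipolar cycloaddition of a nitrone to an alkene.

Now pair up the ends. C6 meets C3 and O7 meets C4, so the carbon with the vinyl group joins the carbon with the methyl and nitro groups, and the oxygen joins the methylene end. Two bonds form: C6-C3 and O7-C4. C6-N5 drops to a single bond, and C3-C4 drops to a single bond. N5-O7 is drawn as a single bond on both sides of the arrow. The product, `C=C[C@@H:6]1[N:5](C)[O:7][CH2:4][C@@:3]1(C)[N+](=O)[O-]`, is one ring that runs C6, N5, O7, C4, C3 and back to C6. The formal charges on N5 and O7 are gone there, and N5 still carries its methyl group. C6 keeps its hydrogen and its vinyl group, whose double bond is drawn unchanged. C3 keeps its methyl and nitro groups and now has four non-hydrogen neighbours. C4 is a ring methylene between O7 and C3. No atom is lost: the two partners simply become one molecule. At the saddle point the reacting atoms form a ring of five atoms, and the arrangement is endo.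

A bond's progress is the share made of its change in Wiberg bond order from end to end of the path; the energies, electronic, in the gas phase, at B3LYP-D3(BJ)/def2-SVP, count from the complex of the two partners. The step has a barrier of 14.6 kcal/mol and a reaction energy of -8.9 kcal/mol. At the saddle point C6-C3 measures 2.49 Å (bond order 0.22) and O7-C4 measures 1.67 Å (bond order 0.65). There the two forming bonds have come 45% of their way on the mean; in its class, 415 steps computed alike, the median is 39% and eight of ten lie between 30% and 42%: this step lies over the upper end of that span. Of these steps the half with a reaction energy of -20.9 kcal/mol or under has its saddle points at a median of 37%, the other half at 41%: in this class the bonds have come less far at the saddle points of the more downhill steps; this step is of the less downhill half. Beside two other classes computed alike, from the most downhill on, each with its median reaction energy and the median of how far the bonds have come at its saddle points: a 1,3-dipolar cycloaddition of a nitrile oxide to an alkene, 1,461 steps: -34.6 kcal/mol, 26%; this step's class, 415 steps: -20.9 kcal/mol, 39%; a [1,7]-sigmatropic hydrogen shift, 67 steps: -3.7 kcal/mol, 49%. In this step's class the bonds have come within 9 points of the class's median in eight of ten or more of the steps: so much to allow for on a next step of the class; less far the more downhill that next step is. For steps of this kind the more reliable ωB97M-V/def2-TZVP puts the reaction energy about 7 kcal/mol lower than B3LYP-D3(BJ)/def2-SVP does, which would make it about -16 kcal/mol for this step. At ωB97M-V/def2-TZVP the median reaction energy for this step's class would be about -28 kcal/mol in place of -20.9 kcal/mol. At ωB97M-V/def2-TZVP the median reaction energy for the 1,3-dipolar cycloaddition of a nitrile oxide to an alkene would be about -45 kcal/mol in place of -34.6 kcal/mol.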